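`N#C[CH:6]=[C:5]=[N:7][CH2:8][NH2:3]`

A: The forecaster thought of a hydrogen shift on seeing the two structures. The forecaster reasoned that H3 would have to go between two directly bonded atoms, and that this would demand a tight three-centre arrangement.

B: Which structures are these?

A: The reactant is `N#C[CH:6]=[C:5]=[N:7][CH2:8][NH2:3]` and the product is `N#C[CH:6]([C:5]#[N:7])[NH:3][CH3:8]`.

B: Before its reasoning, what do the drawings themselves require?

A: Four bonds. N3-H3 breaks and C8-H3 forms, which makes the methylene group a methyl group. C8-N7 breaks, and N3-C6 forms. In the product N3 is bonded to the carbon that bears both cyano groups.

B: What did it set against the demanding hydrogen shift?

A: The forecaster expected a strong driving force, which it thought would pull the transition state toward the reactant side. The forecaster argued that the hydrogen shift would demand much bond reorganisation, and that this would push the other way. It reasoned that the two should balance into a central transition state.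

B: And the two distances?

A: The forecaster pictured H3 roughly between N3 and C8, with the bond from N3 to H3 stretched accordingly. The forecaster thought the cyano group on C6 would make that carbon electrophilic (a mistake, since the ketenimine's electrophilic carbon is C5) and would support the charge building on C6. It reasoned that the closing of N3 onto C6 should therefore be fairly advanced.

B: Now the saddle point. Where do the atoms sit?

A: The reacting atoms form a ring of six, and the calculation gives N3-H3 at 1.25 Å and C8-N7 at 2.48 Å and C8-H3 at 1.34 Å and N3-C6 at 2.27 Å at the transition state. For reference, the calculation gives an N3-H3 distance of 1.02 Å in the reactant as the data set optimised it and a C8-N7 distance of 1.47 Å. On the other side it gives a C8-H3 distance of 1.10 Å in the product as the data set optimised it and an N3-C6 distance of 1.46 Å.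

B: Distances are one measure. What about bond orders?

A: A word on terms: by bond order is meant the Wiberg bond order in the IAO basis, by charge the IAO charge, at B3LYP-D3(BJ)/def2-SVP on the data set's geometries. The calculation finds N3-H3 with a bond order of 0.46 at the transition state and C8-H3 with a bond order of 0.41. For the two heavy-atom bonds it finds C8-N7 with a bond order of 0.17 and N3-C6 with a bond order of 0.30.

B: How far has each bond changed?

A: For the hydrogen: N3-H3 has made 51% of its change in bond order, and C8-H3 has made 43% of its change in bond order. For the heavy atoms: C8-N7 has made 82% of its change in bond order, and N3-C6 has made 29% of its change in bond order. Comparing these two directly, C8-N7 is further along than N3-C6 at the transition state. Over the set, the four forming and breaking bonds have made 52% of their change in bond order on average at the transition state.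

B: Does the charge on C8 tell anything?

A: The calculation puts -0.02 e on C8 in the reactant as the data set optimised it. At the saddle point it puts -0.17 e on C8 at the transition state, next to -0.38 e on N3.

B: Then the energies. Under what convention?

A: Here energies are given in enthalpy at B97-D3/def2-mSVP in the gas phase, unless something else is named, and a barrier is counted from the reactant as the data set optimised it. Bond orders, charges and any energy named at B3LYP-D3(BJ)/def2-SVP are ours, on the geometries of the data set of Grambow, Pattanaik and Green; the energies at B97-D3/def2-mSVP are that set's own; it checked that the motion of the imaginary mode fits the bonds that change, and it reports no path followed down from the saddle point. The data set lists this step in the opposite direction: the side told here as the reactant is the one that it lists as the product, and the barrier told here is counted from the data set's own energies of the saddle point and of that side.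

B: How high is the climb?

A: The calculation gives a 62.1 kcal/mol barrier in enthalpy at B97-D3/def2-mSVP in the gas phase (above the reactant as the data set optimised it).

B: And the balance between the two sides?

A: The calculation gives a reaction energy in enthalpy at B97-D3/def2-mSVP in the gas phase (between the two sides as the data set optimised them) that comes to -7.1 kcal/mol. For the way back it gives a reverse barrier of 69.2 kcal/mol in enthalpy at B97-D3/def2-mSVP in the gas phase (above the product as the data set optimised it).

B: Item by item, then. The barrier?

A: On the barrier: the blind forecast of 39.0 kcal/mol for the barrier in enthalpy at B97-D3/def2-mSVP in the gas phase (above the reactant as the data set optimised it) lies 23.1 kcal/mol under the calculated value.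

B: The position of the transition state?

A: On its position: the blind forecast that the transition state would be central holds: the saddle point is central.

B: The breaking bond to hydrogen?

A: On N3-H3: the blind forecast of 1.30 Å for N3-H3 at the transition state is 0.05 Å longer than the calculated value and counts as a hit.

B: And the new bond to carbon?

A: On N3-C6: the forecast of 2.05 Å for N3-C6 is 0.22 Å shorter than the calculated value.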